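`CCC[C:3]#[N+:2][S-:8].c1csc([CH:5]=[CH2:6])c1`

Notes on the pair, starting from the drawn structures. In both members C3 is bonded to N2 and N2 to S8, and the partner is the alkene `[CH2:6]=[CH:5]c1cccs1`, with the thiophene ring on C5 and C6 as the terminal carbon. The bonds C3-C5 and S8-C6 form, C3-N2 drops from a triple to a double bond, and C5-C6 drops to a single bond. The product `CCC[C:3]1=[N:2][S:8][CH2:6][C@@H:5]1c1cccs1` has a five-membered ring.

The one change is the group on C3: propyl in `CCC[C:3]#[N+:2][S-:8]`, (methoxycarbonyl)methyl in `COC(=O)C[C:3]#[N+:2][S-:8]`. It sits directly on an atom that gains a bond. Both groups reach C3 through a methylene carbon, and in the second one that methylene separates the ester group from C3.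

The forecaster reasoned that the thiophene-bearing alkene would bring an electron-rich double bond, and that its highest occupied orbital would meet the empty orbital of the dipole. Anything that lowers that empty orbital should speed the reaction. The propyl group was thought to nudge the orbitals of the dipole upward. The forecaster expected the ester group to pull electron density through the methylene and lower them. With the methylene between the ester group and the dipole, the effect should be inductive alone. The forecaster concluded that the ester-bearing member would have the lower barrier, and that the gap between the two would stay within what induction alone could give.

What follows is electronic energy at ωB97M-V/def2-TZVP on geometries from B3LYP-D3(BJ)/def2-SVP in the gas phase wherever nothing else is named, with each barrier counted from the separated molecules. First the direction: the blind forecast that the (methoxycarbonyl)methyl member would have the lower barrier holds: the barrier in electronic energy above the separated molecules at ωB97M-V/def2-TZVP//B3LYP-D3(BJ)/def2-SVP in the gas phase for the (methoxycarbonyl)methyl member, 4.4 kcal/mol, is lower than that for the propyl member, 6.0 kcal/mol. The blind forecast of 1.2 kcal/mol for the gap by which the (methoxycarbonyl)methyl member would lie below the other, both barriers taken in electronic energy above the separated molecules at ωB97M-V/def2-TZVP//B3LYP-D3(BJ)/def2-SVP in the gas phase, came out 0.4 kcal/mol too small, which counts as a hit. With the group on C3 swapped, the barrier in electronic energy above the separated molecules at ωB97M-V/def2-TZVP//B3LYP-D3(BJ)/def2-SVP in the gas phase of the propyl member lies 1.6 kcal/mol above that of the (methoxycarbonyl)methyl member.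

Now the transition states. Bond orders are Wiberg bond orders in the IAO basis and charges are IAO charges, at B3LYP-D3(BJ)/def2-SVP. Where on the path do they sit? The transition state is early in both members.

The group sits on C3. The bond to ask about next is C3-C5, then its partner S8-C6. At the transition state of the (methoxycarbonyl)methyl member, S8-C6 and C3-C5 are about equally far along. Setting the two members side by side, the two members are about the same in the mean share of their change in bond order that the two forming bonds have made, the charge on C3, the charge on S8, the charge on C5, the charge on C6 and the synchronicity, all at the transition state.

Then the end of the step: the reaction energy in electronic energy between the separate, relaxed molecules of the two sides at ωB97M-V/def2-TZVP//B3LYP-D3(BJ)/def2-SVP in the gas phase for the propyl member, -48.4 kcal/mol, is higher than that for the (methoxycarbonyl)methyl member, -52.8 kcal/mol. Last comes a second pair of barriers: the barrier in electronic energy above the separated molecules at B3LYP-D3(BJ)/def2-SVP in the gas phase for the propyl member, 1.5 kcal/mol, is higher than that for the (methoxycarbonyl)methyl member, -0.3 kcal/mol.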